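The cyclopentyl member is drawn as `C1CCC(/[CH:6]=[CH:3]/[O:1][CH2:4][C:5]#[CH:9])C1>>C1CCC([C@H:6]([CH:9]=[C:5]=[CH2:4])[CH:3]=[O:1])C1`, and the phenoxy member as `c1ccc(O/[CH:6]=[CH:3]/[O:1][CH2:4][C:5]#[CH:9])cc1>>c1ccc(O[C@@H:6]([CH:9]=[C:5]=[CH2:4])[CH:3]=[O:1])cc1`. In both, C6 is one end of a carbon-carbon double bond, C3 at its other end carries O1, and O1 is joined to C4, the methylene end of a chain that runs on through C5 to the alkyne terminus C9. C6-C9 forms and O1-C4 breaks, while C3-O1 and C4-C5 rise to double bonds, C5-C9 drops from a triple to a double bond and C6-C3 drops to a single bond. The reacting atoms form a ring of six atoms at the transition state. The one change sits directly on C6, an atom at which a new bond forms: a cyclopentyl ring in one member, a phenoxy group bound through its oxygen in the other.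

The forecaster judged the cyclopentyl ring to be electronically innocent and expected a barrier close to that of the unsubstituted parent. The forecaster reasoned that the vinyl ether part would take on negative charge at the transition state. It reasoned that an oxygen lone pair on C6 in the phenoxy member would oppose that charge and would repel the incoming C9. The forecaster concluded that the cyclopentyl member would have the lower barrier and that the phenoxy member would lie above it by a stated gap.

The level is ωB97M-V/def2-TZVP//B3LYP-D3(BJ)/def2-SVP in the gas phase and the energies are given in electronic energy, unless something else is named; a barrier is counted from the reactant at its lowest located minimum. The blind forecast that the cyclopentyl member would have the lower barrier does not hold: the barrier in electronic energy above the reactant at its lowest located minimum at ωB97M-V/def2-TZVP//B3LYP-D3(BJ)/def2-SVP in the gas phase for the phenoxy member, 29.6 kcal/mol, is lower than that for the cyclopentyl member, 30.8 kcal/mol. As to the size of the gap, the blind forecast of 2.0 kcal/mol for the gap by which the cyclopentyl member would lie below the other, both barriers taken in electronic energy above the reactant at its lowest located minimum at ωB97M-V/def2-TZVP//B3LYP-D3(BJ)/def2-SVP in the gas phase, came out 3.2 kcal/mol too large. In the calculation, the barrier in electronic energy above the reactant at its lowest located minimum at ωB97M-V/def2-TZVP//B3LYP-D3(BJ)/def2-SVP in the gas phase of the cyclopentyl member lies 1.2 kcal/mol above that of the phenoxy member.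

The group stands on C6, and the bond to ask about next is C6-C9. C6-C9 at the transition state of the cyclopentyl member, 2.20 Å, is shorter than that bond at the transition state of the phenoxy member, 2.30 Å. The breaking bond comes next: O1-C4 at the transition state of the phenoxy member, 1.85 Å, is longer than that bond at the transition state of the cyclopentyl member, 1.79 Å. The bond orders are of Wiberg's kind, in the IAO basis, at B3LYP-D3(BJ)/def2-SVP. On that measure, the mean share of their change in bond order that the two forming and breaking bonds have made at the transition state of the phenoxy member, 38%, and that at the transition state of the cyclopentyl member, 39%, are about the same. Along the path, the transition state is early in both members. At the transition state of the phenoxy member, C6-C9 is less advanced than O1-C4. How evenly do the two bonds change? The synchronicity at the transition state of the phenoxy member, 0.72, is smaller than that at the transition state of the cyclopentyl member, 0.86.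

Each step ends at an aldehyde that carries an allene on C6, and the reaction energy in electronic energy between the separate, relaxed molecules of the two sides at ωB97M-V/def2-TZVP//B3LYP-D3(BJ)/def2-SVP in the gas phase for the phenoxy member, -24.5 kcal/mol, and that for the cyclopentyl member, -23.7 kcal/mol, are about the same. The geometries come with energies of their own: the barrier in electronic energy above the reactant at its lowest located minimum at B3LYP-D3(BJ)/def2-SVP in the gas phase for the phenoxy member, 24.0 kcal/mol, is lower than that for the cyclopentyl member, 26.4 kcal/mol.

Does the C6-C9 distance at the transition state go along with the barrier here?

In this pair the lower barrier in electronic energy above the reactant at its lowest located minimum at ωB97M-V/def2-TZVP//B3LYP-D3(BJ)/def2-SVP in the gas phase goes with the longer C6-C9 distance at the transition state.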